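Question: which bonds change in the step `C[C:10]#[N+:3][CH-:1]/[C:2](C)=[C:9](/F)[CH3:4]>>C/[CH:10]=[N:3]/[CH:1]=[C:2](/C)[C:9](F)=[CH2:4]`, and what barrier does the calculation give for it?

C10 bears a methyl group and is triply bonded to N3, which carries the positive charge, while C4 is a methyl carbon on C9, and C9 also bears fluorine. As drawn, from left to right, this step is a [1,6] shift of hydrogen from a methyl group, cis to the dipole on the far carbon of the vinyl group, to the nitrile carbon of a C-vinyl nitrile ylide, giving a 2-azatriene. The chain between the two reacting carbons runs through N3, C1, C2 and C9. C1 carries the negative charge and one hydrogen, and C2 bears a methyl group and a double bond to C9. The C4-H4 bond breaks and the C10-H4 bond forms. In the product `[CH2:4]=[C:9](F)/[C:2](C)=[CH:1]\[N:3]=[CH:10]\C`, C4-C9 rises to a double bond and C2-C1 rises to a double bond, while C9-C2 drops to a single bond and N3-C10 drops to a double bond. C4 is now a methylene end, C10 bears the former H4 and a double bond to N3, and the formal charges are gone.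

Electronic energies in the gas phase, barriers from the reactant at its lowest located minimum; both levels on geometries from B3LYP-D3(BJ)/def2-SVP. This step's barrier is 14.7 kcal/mol at B3LYP/def2-SVP and 13.1 kcal/mol at B3LYP-D3(BJ)/def2-SVP: it moves by -1.6 kcal/mol. Computed alike, 166 steps of its class show a median move of -1.9 kcal/mol; eight of ten of those steps lie between -3.2 kcal/mol and -0.7 kcal/mol: this step lies inside that span. The B3LYP-D3(BJ)/def2-SVP barrier of a next step computed alike is estimated from its B3LYP/def2-SVP barrier by adding the class's median, and 1.3 kcal/mol is the allowance: in the class itself that held for eight of ten or more of the steps. This step's own barriers, 14.7 kcal/mol at B3LYP/def2-SVP and 13.1 kcal/mol at B3LYP-D3(BJ)/def2-SVP, differ by 1.6 kcal/mol; the sum with the median is 12.8 kcal/mol, 0.3 kcal/mol the distance left: within the allowance. The 166 steps counted include this step.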